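Student: How high is the barrier of this step, when one saddle point can be quoted with so many different numbers?

Tutor: Start with the drawing, `C[N:9]=[N+:7]=[N-:8].C1CC[C:1](=[CH2:6])C1>>C[N:9]1[N:7]=[N:8][C:1]2(CCCC2)[CH2:6]1`. On the azide, a methyl group sits on N9, N8 is the bare terminal nitrogen, and N7 stands between them. In the alkene, C6 is a methylene end, and C1 carries two ring methylenes of a five-membered carbon ring. Two bonds form, N9-C6 and N8-C1, and C6-C1 and N9-N7 each drop to a single bond. The product holds a new five-membered ring of three nitrogens and two carbons.

The step drawn here, read from left to right, is a 1,3-dipolar cycloaddition of an azide to an alkene.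

The forecaster reasoned that neither partner would give a strong polar push. It reasoned that bending the azide and distorting the alkene would set the cost. The forecaster reasoned that the two ring methylenes on C1 would push the barrier slightly above that of a simple terminal alkene. The forecaster reasoned that two strong new single bonds would replace a carbon-carbon pi bond and a weak nitrogen-nitrogen pi bond. It expected a clearly negative reaction energy from that exchange.

We need one convention before any figure: the level is ωB97M-V/def2-TZVP//B3LYP-D3(BJ)/def2-SVP in the gas phase, the energies are given in electronic energy and a barrier is counted from the separated molecules, unless something else is named. On that footing the calculation finds a barrier that comes to 21.5 kcal/mol above the separated molecules, in electronic energy at ωB97M-V/def2-TZVP//B3LYP-D3(BJ)/def2-SVP in the gas phase. The blind forecast of 21.0 kcal/mol for the barrier in electronic energy above the separated molecules at ωB97M-V/def2-TZVP//B3LYP-D3(BJ)/def2-SVP in the gas phase turned out 0.5 kcal/mol too low, which counts as a hit.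

Now walk through the kinds of energy. Zero-point energy comes next, giving a barrier that comes to 22.8 kcal/mol above the separated molecules, in electronic energy with zero-point energy at ωB97M-V/def2-TZVP//B3LYP-D3(BJ)/def2-SVP in the gas phase. The enthalpy of activation is the heat content of the saddle point minus that of the starting molecules, with thermal energy and pressure-volume work included. For this kind of energy the step has a barrier that comes to 22.1 kcal/mol above the separated molecules, in enthalpy at ωB97M-V/def2-TZVP//B3LYP-D3(BJ)/def2-SVP in the gas phase. Free energy brings a barrier that comes to 34.9 kcal/mol above the separated molecules, in free energy (harmonic, 1 atm) at ωB97M-V/def2-TZVP//B3LYP-D3(BJ)/def2-SVP in the gas phase. The treatment of the low modes gives a barrier that comes to 35.3 kcal/mol above the separated molecules, in free energy (low modes after Grimme, 1 atm) at ωB97M-V/def2-TZVP//B3LYP-D3(BJ)/def2-SVP in the gas phase. The standard state offers another entry, a barrier that comes to 33.0 kcal/mol above the separated molecules, in free energy (harmonic, 1 M) at ωB97M-V/def2-TZVP//B3LYP-D3(BJ)/def2-SVP in the gas phase. Both choices applied at once give a barrier that comes to 33.4 kcal/mol above the separated molecules, in free energy (low modes after Grimme, 1 M) at ωB97M-V/def2-TZVP//B3LYP-D3(BJ)/def2-SVP in the gas phase.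

Then ask where the count starts. The two partners can also meet first, and that starting point gives a barrier that comes to 25.8 kcal/mol above the complex of the two partners, in electronic energy at ωB97M-V/def2-TZVP//B3LYP-D3(BJ)/def2-SVP in the gas phase. Its free-energy counterpart is a barrier that comes to 29.5 kcal/mol above the complex of the two partners, in free energy (harmonic, 1 atm) at ωB97M-V/def2-TZVP//B3LYP-D3(BJ)/def2-SVP in the gas phase. Counted from the complex of the two partners the barrier in electronic energy at B3LYP-D3(BJ)/def2-SVP in the gas phase is 6.2 kcal/mol higher than counted from the separated molecules. One caution: in a basis of this size each partner borrows the other's basis functions once the two are close, which lowers the complex and the transition state by a few kcal/mol against the separated molecules (basis-set superposition).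

Last, look at where the step leads. The path ends with a reaction energy of -28.6 kcal/mol between the minima at the two ends of the path, in electronic energy at ωB97M-V/def2-TZVP//B3LYP-D3(BJ)/def2-SVP in the gas phase. A second level shows a reaction energy of -23.4 kcal/mol between the minima at the two ends of the path, in electronic energy at B3LYP-D3(BJ)/def2-SVP in the gas phase. The two sides stand at a reaction energy of -32.8 kcal/mol between the separate, relaxed molecules of the two sides, in electronic energy at ωB97M-V/def2-TZVP//B3LYP-D3(BJ)/def2-SVP in the gas phase. The blind forecast of -30.0 kcal/mol for the reaction energy in electronic energy between the separate, relaxed molecules of the two sides at ωB97M-V/def2-TZVP//B3LYP-D3(BJ)/def2-SVP in the gas phase turned out 2.8 kcal/mol too high.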